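The forecaster's first thought on seeing the structures: it pictured an ethynyl group that would shift across a three-atom frame. I write the step down for myself: `[H]/[N:1]=[C:3](\[C:7]#C)[CH:2]=[C:6](N)N>>C#[C:7][C:6](N)(N)[CH:2]=[C:3]=[NH:1]`. I read the drawing. C7 is the ethynyl carbon and sits on the imine carbon C3. C6 carries the two amino groups. C2 lies between C3 and C6. C3-C7 breaks. C6-C7 forms. In the product C6 has four single bonds, and N1, C3 and C2 stand in a cumulated chain.

Now the forecast, step by step. The forecaster pictured C7 bridging C3 and C6 at the transition state. It reasoned that such a shift would be costly for a saturated carbon group. An alkynyl carbon should migrate more easily, the forecaster argued, since its pi system could take part in the bridge. The forecaster thought that the amino groups would push electron density toward C6. It reasoned that N1 would draw density from C3. This push and pull should bring the barrier down, in the forecaster's view. The forecaster assumed that giving up the conjugated arrangement would cost energy, and it expected the transition state to carry part of that cost. From these weights the forecaster guessed its barrier. For the geometry, the forecaster expected both partial bonds to be stretched to like degree. The forming bond should be somewhat longer than the breaking one, it reasoned. The forecaster judged that this difference would leave the transition state central.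

I turn to the computed saddle point. I take the geometry before anything else. The optimised structure shows C6-C7 measuring 2.23 Å at the transition state. On that distance, the forecast of 2.15 Å for C6-C7 was 0.08 Å too short, which counts as a hit. Next the bond that C7 gives up. At the start I find C3-C7 measuring 1.46 Å at the reactant end of the path. The saddle point has C3-C7 measuring 2.11 Å at the transition state. The forecast of 2.05 Å for C3-C7 was 0.06 Å too short, which counts as a hit. The vibration along the path appears as a single imaginary frequency of 491i cm-1.

How far have the bonds come? A convention is needed here: the bond orders are of Wiberg's kind, in the IAO basis and the charges are IAO charges, at B3LYP-D3(BJ)/def2-SVP. In the calculation, C6-C7 stands at 26% of its change in bond order at the transition state. For the other one, C3-C7 stands at 68% of its change in bond order. Over the pair, the two forming and breaking bonds have made 47% of their change in bond order on average. As for where the saddle point lies on the path, the blind forecast that the transition state would be central holds: this is a central transition state.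

I also look at C7 itself. It starts with a charge of -0.05 e on C7 at the reactant end of the path and carries a charge of -0.33 e on C7 at the transition state.

Now the energies. Another convention: the level is ωB97M-V/def2-TZVP//B3LYP-D3(BJ)/def2-SVP in the gas phase and the energies are given in electronic energy, unless something else is named; a barrier is counted from the minimum at the reactant end of the path. The end point of the path lies at a reaction energy of 25.3 kcal/mol in electronic energy between the minima at the two ends of the path at ωB97M-V/def2-TZVP//B3LYP-D3(BJ)/def2-SVP in the gas phase. How high is the climb? One functional returns a barrier of 72.9 kcal/mol in electronic energy above the minimum at the reactant end of the path at M06-2X/def2-TZVP//B3LYP-D3(BJ)/def2-SVP in the gas phase. The reference calculation gives a barrier of 70.8 kcal/mol in electronic energy above the minimum at the reactant end of the path at ωB97M-V/def2-TZVP//B3LYP-D3(BJ)/def2-SVP in the gas phase. Regarding this height, the blind forecast of 38.0 kcal/mol for the barrier in electronic energy above the minimum at the reactant end of the path at ωB97M-V/def2-TZVP//B3LYP-D3(BJ)/def2-SVP in the gas phase was 32.8 kcal/mol too low.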